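At the reactant end of the path, every bond is still as drawn on the left of the arrow. That side holds `C/C=C/Cl` and `N#Cc1cccc(C(=O)OO)c1`; the step in full, with its atoms labelled, is `C/[CH:10]=[CH:7]/Cl.N#Cc1cccc([C:1](=[O:9])[O:5][OH:8])c1>>C[C@@H:10]1[C@@H:7](Cl)[O:8]1.N#Cc1cccc([C:1]([OH:9])=[O:5])c1`. The step drawn here, read from left to right, is an epoxidation of an alkene by a peracid (the Prilezhaev reaction).

In the first molecule, C10 carries the methyl group, C7 carries the chlorine, and a double bond joins the two. In the second, C1 stands on the aromatic ring, which also bears the cyano group. C1 holds O9 by a double bond and O5 by a single bond, O5 is joined to O8, and O8 bears H8. Comparing the two sides of the arrow, three bonds form: C10-O8, C7-O8 and H8-O9. Two bonds break: O8-O5 and O8-H8. C10, C7 and O8 thus close a three-membered ring, and H8 ends up on O9. In the same step, C10-C7 drops to a single bond, C1-O9 drops to a single bond, and O5-C1 rises to a double bond. O8 is the atom at the centre of this change, with four of the five bonds named above attached to it. The drawn structures leave open where the transition state lies and in what order these bonds change.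

What follows is electronic energy at B3LYP-D3(BJ)/def2-SVP in the gas phase, with each barrier counted from the complex of the two partners, wherever nothing else is named. Bond orders are Wiberg bond orders in the IAO basis.

Where on the path does the transition state lie? The transition state is reached at 38% of the stretch of the path in which the bonds change. The atoms to look at there are O8, its neighbours C10, C7, O5 and H8, and O9. At 38% of the stretch of the path in which the bonds change, the electronic energy at B3LYP-D3(BJ)/def2-SVP in the gas phase is 17.3 kcal/mol above the complex of the two partners, with C10-O8 at 1.97 Å (bond order 0.35), C7-O8 at 2.19 Å (0.25), H8-O9 at 1.64 Å (0.15), O8-H8 at 1.01 Å (0.71), O8-O5 at 1.84 Å (0.51). The climb to this saddle point comes out as a barrier of 17.3 kcal/mol above the complex of the two partners, in electronic energy at B3LYP-D3(BJ)/def2-SVP in the gas phase. Beside it stands a barrier of 26.9 kcal/mol above the complex of the two partners, in electronic energy at ωB97M-V/def2-TZVP//B3LYP-D3(BJ)/def2-SVP in the gas phase.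

How far have the forming and breaking bonds come at this saddle point, taken as a set? The several forming and breaking bonds have made 27% of their change in bond order at the transition state, on average: by that measure (under 40% early, over 60% late) it is early; where it lies on the way, in per cent of the stretch, is another measure. What of O8-O5 against O8-H8 at that point? At the transition state, O8-O5 is further along than O8-H8. And C10-O8 against H8-O9? C10-O8 is further along than H8-O9 at the transition state.

The path has a single stage. Do the bonds change together or one after the other? Along the path O8-H8 lags behind O8-O5. And the two bonds at H8? Along the path H8-O9 and O8-H8 change together. Where on the stretch does O8-O5 reach the midpoint of its change? O8-O5 has made half of its change by 40% of the stretch of the path in which the bonds change. And O8-H8? O8-H8 has made half of its change by 84% of that stretch.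

The bonds to look at next are O8-O5, between the two oxygen atoms, and O8-H8, with H8 between O8 and O9. At 75% of the stretch of the path in which the bonds change, the electronic energy at B3LYP-D3(BJ)/def2-SVP in the gas phase is 2.2 kcal/mol above the complex of the two partners, with C10-O8 at 1.58 Å (bond order 0.78), C7-O8 at 1.88 Å (0.56), H8-O9 at 1.50 Å (0.28), O8-H8 at 1.11 Å (0.57), O8-O5 at 2.17 Å (0.12). From the point at 75% of that stretch the energy has 62.5 kcal/mol yet to fall to the minimum at the product end of the path. The calculation gives a reaction energy of -60.3 kcal/mol between the minima at the two ends of the path, in electronic energy at B3LYP-D3(BJ)/def2-SVP in the gas phase.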